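Notes to self on the formyl shift in `C/C(N)=C(\C)CC=O`, written with labels as `C/[C:5](N)=[C:2](\C)[CH2:4][CH:3]=O`.

What sits where. C5 and C2 are the two ends of the drawn double bond. C5 carries a methyl group and the amino group; C2 carries a methyl group and the methylene carbon C4. C4 in turn holds C3, the carbon of the aldehyde group. In the product, `C[C:5](N)([CH:3]=O)[C:2](C)=[CH2:4]`, C3 and its oxygen sit on C5, which now has four single bonds: to the methyl group, the nitrogen, C3 and C2. C4 has become a terminal methylene end.

Bond bookkeeping from the drawings: C5-C3 forms and C4-C3 breaks. C4-C2 rises to a double bond, and C5-C2 drops to a single bond. The aldehyde carbon moves from one end of the three-carbon unit C4, C2, C5 to the other end, and the reacting atoms C5, C2, C4 and C3 make up a ring of four atoms at the transition state.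

Questions to carry along the path. Where in the stretch of bond changes does the transition state lie? How long are the two bonds to C3 there? Does C3 let go of C4 and take hold of C5 in one motion, or does one change come before the other? How high is the barrier?

Conventions, once and for all: by bond order is meant the Wiberg bond order in the IAO basis, by charge the IAO charge. Also, the level is B3LYP-D3(BJ)/def2-SVP in the gas phase and the energies are given in electronic energy, unless something else is named; a barrier is counted from the minimum at the reactant end of the path.

The point to look at is the top of the path, where C3 stands between its old partner and its new one. In the calculation, 47% into the stretch of the path in which the bonds change, the electronic energy at B3LYP-D3(BJ)/def2-SVP in the gas phase stands at 50.0 kcal/mol above the minimum at the reactant end of the path; C5-C3 is 2.14 Å long (bond order 0.26), C4-C3 is 2.17 Å long (0.34). That same point is the saddle point: the transition state lies at 47% of the stretch of the path in which the bonds change.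

For the height, the path's own value is a 50.0 kcal/mol barrier in electronic energy above the minimum at the reactant end of the path at B3LYP-D3(BJ)/def2-SVP in the gas phase. A single-point energy on the same geometry comes out as a 53.4 kcal/mol barrier in electronic energy above the minimum at the reactant end of the path at ωB97M-V/def2-TZVP//B3LYP-D3(BJ)/def2-SVP in the gas phase.

Next thing to check is a point on the product side of the top, again watching the two distances from C3 and their bond orders. Computed there, 75% into the stretch of the path in which the bonds change, the electronic energy at B3LYP-D3(BJ)/def2-SVP in the gas phase stands at 36.7 kcal/mol above the minimum at the reactant end of the path; C5-C3 is 1.85 Å long (bond order 0.64), C4-C3 is 2.48 Å long (0.14).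

That leaves the question of sequence for the two bonds to C3. On this, along the path C4-C3 changes before C5-C3.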